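Look at the starting ether with me, `C[C:5]([O:2][C@H:1](c1ccco1)[CH:4]=[CH2:7])=[CH2:9]`, and read it atom by atom. O2 joins two carbons. On one side stands C1, which bears a furan ring, a hydrogen and the vinyl group made of C4 and C7. On the other side stands C5, which bears a methyl group and the terminal methylene C9. What does the product `C[C:5](=[O:2])[CH2:9][CH2:7]/[CH:4]=[CH:1]/c1ccco1` tell you? There C5 and O2 are a ketone, C9 is joined to C7, and C1 and C4 share a double bond that stands next to the furan ring.

Now list the changes. C9-C7 forms and O2-C1 breaks. C5-O2 rises to a double bond, and C1-C4 rises to a double bond as well. C9-C5 drops to a single bond, and C4-C7 drops to a single bond. Count the atoms involved: C1, O2, C5, C9, C7, C4. At the saddle point the reacting atoms form a ring of six atoms, and its shape is a chair.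

The saddle point and the minima on both sides were optimised at B3LYP-D3(BJ)/def2-SVP in the gas phase; every other level is a single point on those geometries. Here is what is open. How high is the barrier, and how does its value differ among these levels? For the convention, energies are given in electronic energy at B3LYP-D3(BJ)/def2-SVP in the gas phase, unless something else is named, and a barrier is counted from the reactant at its lowest located minimum.

You hear the shifts before the barriers themselves. We keep to the geometry's own level and exchange only the basis set: going from B3LYP-D3(BJ)/def2-SVP to B3LYP-D3(BJ)/6-31G(d)//B3LYP-D3(BJ)/def2-SVP, in electronic energy in the gas phase, lowers the barrier, counted from the reactant at its lowest located minimum, by 1.3 kcal/mol. What happens with the next level? In this case, going from B3LYP-D3(BJ)/def2-SVP to PBE0-D3(BJ)/def2-TZVP//B3LYP-D3(BJ)/def2-SVP, in electronic energy in the gas phase, raises the barrier, counted from the reactant at its lowest located minimum, by 1.7 kcal/mol. Then comes a third level, where going from B3LYP-D3(BJ)/def2-SVP to M06-2X/6-311+G(d,p)//B3LYP-D3(BJ)/def2-SVP, in electronic energy in the gas phase, raises the barrier, counted from the reactant at its lowest located minimum, by 7.5 kcal/mol. Two levels remain, and their names begin alike. For one of them, going from B3LYP-D3(BJ)/def2-SVP to ωB97X-D/def2-TZVP//B3LYP-D3(BJ)/def2-SVP, in electronic energy in the gas phase, raises the barrier, counted from the reactant at its lowest located minimum, by 6.2 kcal/mol. For the other, going from B3LYP-D3(BJ)/def2-SVP to ωB97M-V/def2-TZVP//B3LYP-D3(BJ)/def2-SVP, in electronic energy in the gas phase, raises the barrier, counted from the reactant at its lowest located minimum, by 7.4 kcal/mol.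

Now the barriers themselves, one level after another. At the geometry's own level the calculation finds a barrier in electronic energy above the reactant at its lowest located minimum at B3LYP-D3(BJ)/def2-SVP in the gas phase that comes to 21.2 kcal/mol. With the other basis set you get a barrier in electronic energy above the reactant at its lowest located minimum at B3LYP-D3(BJ)/6-31G(d)//B3LYP-D3(BJ)/def2-SVP in the gas phase that comes to 19.9 kcal/mol. The next single points yield a barrier in electronic energy above the reactant at its lowest located minimum at PBE0-D3(BJ)/def2-TZVP//B3LYP-D3(BJ)/def2-SVP in the gas phase that comes to 22.9 kcal/mol. After that comes a barrier in electronic energy above the reactant at its lowest located minimum at M06-2X/6-311+G(d,p)//B3LYP-D3(BJ)/def2-SVP in the gas phase that comes to 28.7 kcal/mol. Of the remaining pair, one has a barrier in electronic energy above the reactant at its lowest located minimum at ωB97X-D/def2-TZVP//B3LYP-D3(BJ)/def2-SVP in the gas phase that comes to 27.4 kcal/mol. Its partner has a barrier in electronic energy above the reactant at its lowest located minimum at ωB97M-V/def2-TZVP//B3LYP-D3(BJ)/def2-SVP in the gas phase that comes to 28.6 kcal/mol.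

And what does the ketone side look like in energy? At the geometry's own level the computed result is a reaction energy of -27.4 kcal/mol in electronic energy between the separate, relaxed molecules of the two sides at B3LYP-D3(BJ)/def2-SVP in the gas phase. The other basis set brings a reaction energy of -27.9 kcal/mol in electronic energy between the separate, relaxed molecules of the two sides at B3LYP-D3(BJ)/6-31G(d)//B3LYP-D3(BJ)/def2-SVP in the gas phase. Next in the row stands a reaction energy of -27.9 kcal/mol in electronic energy between the separate, relaxed molecules of the two sides at PBE0-D3(BJ)/def2-TZVP//B3LYP-D3(BJ)/def2-SVP in the gas phase. The level after it has a reaction energy of -25.0 kcal/mol in electronic energy between the separate, relaxed molecules of the two sides at M06-2X/6-311+G(d,p)//B3LYP-D3(BJ)/def2-SVP in the gas phase. Then you meet a reaction energy of -27.3 kcal/mol in electronic energy between the separate, relaxed molecules of the two sides at ωB97X-D/def2-TZVP//B3LYP-D3(BJ)/def2-SVP in the gas phase. The row closes with a reaction energy of -25.0 kcal/mol in electronic energy between the separate, relaxed molecules of the two sides at ωB97M-V/def2-TZVP//B3LYP-D3(BJ)/def2-SVP in the gas phase.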